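The forecaster pictured a tight ion pair at the first sight of `O=c1ccn([C@@H]2CC[C@@H](O)C[C@H]2[OH:2])c(=O)[nH]1.CC(C)[C:6](=O)[n+:7]1ccc(N2CCCC2)cc1.CC(=O)[O-:8]>>CC(C)[C:6](=O)[O:2][C@@H]1C[C@H](O)CC[C@H]1n1ccc(=O)[nH]c1=O.CC(=O)[OH:8].c1c[n:7]ccc1N1CCCC1`, with the acetate lying close to the cationic ring. The change drawn is an acyl transfer from an acyl pyridinium ion to an alcohol, with a carboxylate taking the proton. In the drawing, O2 carries H2 as a hydroxyl group of the substrate, C6 is the carbonyl carbon of the isobutyryl group and is bound to N7 of the pyridinium ring, and O8 is an oxygen of the acetate. The O2-C6 and H2-O8 bonds form, and the C6-N7 and O2-H2 bonds break. The acetate bears a negative formal charge and the pyridinium a positive one, and the products as drawn bear no net charge. The forecaster had the drawings, the changing bonds, the method and the questions, but no number.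

It reasoned that charge attraction would stabilise the pair strongly and would set the reference for the barrier. The acyl carbon was thought to be very electrophilic, though the forecaster judged that the pyrrolidino group would temper this somewhat. Acetate was thought to be a strong base, and the forecaster expected it to pull H2 as O2 attacked. It expected the hydroxyl to become an alkoxide-like nucleophile as it reached C6. The forecaster argued that the neutralising of the charges should help, but that the pair would have to reorganise and the carbonyl would have to pyramidalise. The forecaster judged that the stabilised pair would weigh on the barrier. The forecaster expected O2-C6 to be well formed but long at the saddle point, since it assumed a fairly early attack on the strongly activated acyl group. It expected O2-H2 to be clearly stretched, with the proton shared and leaning toward the acetate.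

How high, then, is the barrier? Coordinates and energies are those of OrbMol v2, a neural network potential. The potential aims to copy ωB97M-V/def2-TZVPD. Every electronic energy holds a correction from a small network taught on like steps at the potential's target DFT level. Gas-phase electronic energy is meant, measured from the reactant-side minimum; at the reactant end the molecules form a single complex. For this step the calculation yields a barrier of 18.0 kcal/mol. The blind forecast of 13.0 kcal/mol for the barrier came out 5.0 kcal/mol too low. Beside the barrier stands a 0.5 kcal/mol reaction energy from one end of the path to the other, where the products lie together as one complex. The start is one located arrangement of the partners, in one conformer, which need not be the lowest.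

What do the bonds look like at the transition state? GFN2-xTB provided the Wiberg bond orders. On the side of the departing pyridine, the reactant has C6-N7 of length 1.45 Å at the reactant end. The transition state shows C6-N7 of length 1.54 Å at the transition state and C6-N7 with a bond order of 0.81. On the side of the acetate, the product has H2-O8 at 0.98 Å at the path's product end. The transition state shows H2-O8 at 1.18 Å at the saddle and H2-O8 with a bond order of 0.46.

Now the new bond to the acyl carbon. In the product the calculation yields an O2-C6 separation of 1.39 Å at the product end. The optimised transition state shows O2-C6 with a bond order of 0.39 at the transition state and O2-C6 at 1.87 Å in the transition structure. The guess of 1.75 Å for O2-C6 ended up 0.12 Å too short.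

The hydroxyl group of the substrate remains. The reactant has O2-H2 of length 1.00 Å in the path's first minimum. The transition state shows O2-H2 with a bond order of 0.36 in the transition state and O2-H2 at 1.23 Å at the transition state. The forecast of 1.25 Å for O2-H2 was 0.02 Å too long. Zero-point energy is not part of the electronic energies, while a hydrogen moves in this step. The drawing leaves out a hydrogen bond from a hydroxyl hydrogen that stays on its atom to O8, present at all three points. The path ends with the pyridine off the carbon, and a shallow adduct in between cannot be ruled out at the reference level.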